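`C/[N:9]=[C:7](\c1ccc(C#N)cc1)[O:2][c:1]1ccccc1`

The question is how far along its path the saddle point of this step lies, and where that place stands among the steps of its class.

At the reacting atoms, the left-hand structure carries a methyl group on N9, a benzene ring with a cyano group at the para position on C7, and an unsubstituted phenyl ring on O2, attached through its ring carbon C1, in the reaction `C/[N:9]=[C:7](\c1ccc(C#N)cc1)[O:2][c:1]1ccccc1>>C[N:9]([C:7](c1ccc(C#N)cc1)=[O:2])[c:1]1ccccc1`.

The step drawn here, read from left to right, is a Chapman rearrangement.

The left-hand molecule is an imidate: C7 is doubly bonded to N9 and singly bonded to O2, and O2 links C7 to the phenyl ring. The right-hand molecule is an amide: C7 is doubly bonded to O2 and singly bonded to N9, and N9 holds three carbon substituents, namely the methyl carbon, C7 and C1. Both molecules are neutral as drawn, and they contain the same atoms, so one molecule goes in and one comes out.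

The phenyl ring is the group that changes its place: it leaves O2 and ends on N9, through the same ring carbon C1. The methyl group stays on N9, and the cyano-bearing ring stays on C7. The cyano group stands at the ring position opposite C7 and keeps its bonds on both sides of the arrow. The ring carbons next to C1 bear hydrogen atoms, as do the ring carbons next to the one attached to C7.

Four bonds change. C1-N9 forms, a new bond from the ring carbon to the nitrogen. C1-O2 breaks, the bond from that same ring carbon to the oxygen. O2-C7 rises to a double bond and becomes the carbonyl group of the amide. C7-N9 drops to a single bond and becomes the link from the carbonyl carbon to the nitrogen. One bond thus forms and one breaks, while the other two keep their atoms and change in order.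

In the reactant the four reacting atoms make a chain: C1 on O2, O2 on C7, C7 on N9. The two ends of that chain, C1 and N9, are the pair that becomes bonded.

Energies are electronic, at B3LYP-D3(BJ)/def2-SVP in the gas phase, counted from the minimum at the reactant end of the path; how far a bond has come means the share made of its change in Wiberg bond order between the path's two ends.

This step's barrier is 40.5 kcal/mol and its reaction energy -17.7 kcal/mol.

At the saddle point C1-N9 measures 1.84 Å (bond order 0.50) and C1-O2 measures 1.71 Å (bond order 0.56).

At the saddle point the two forming and breaking bonds have come 46% of their way on the mean; its class, 111 steps computed alike, has a median of 46%, with eight of ten from 45% to 47%: this step lies at that median.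

Halved at the median of their reaction energies, -18.7 kcal/mol, these steps show a median of 46% at the saddle points of the more downhill half and of 46% in the other half: within a point of each other: in this class the two halves do not part; this step is of the less downhill half.

Its class beside two others computed alike, in the order of their median reaction energies; each gives that median and the median of how far the bonds have come at the saddle points: 47 steps of the kind a 1,3-dipolar cycloaddition of a nitrile ylide to an alkyne: -91.4 kcal/mol, 16%; this step's own class, 111 steps: -18.7 kcal/mol, 46%; 128 steps of the kind a loss of carbon monoxide from a pyrrole-2,3-dione to an imidoylketene: +37.8 kcal/mol, 74%.

Eight of ten or more of the steps of this step's class keep within one point of its median; allow for as much on a next step of the class. At the more reliable ωB97M-V/def2-TZVP the median reaction energy for the loss of carbon monoxide from a pyrrole-2,3-dione to an imidoylketene would be about +29 kcal/mol in place of +37.8 kcal/mol.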